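Let us start with what is drawn on the board. The reactant is `CC(=O)O/[CH:6]=[CH:1]/[CH2:3][O:4][CH:2]=[CH2:8]`, the product `CC(=O)O[C@H:6]([CH2:8][CH:2]=[O:4])[CH:1]=[CH2:3]`. An acetate oxygen sits on C6, which is doubly bonded to C1. C1 carries the methylene C3, C3 is bonded to the ether oxygen O4, and O4 carries the vinyl group made of C2 and C8. So we have six atoms in a row, with C8 at one end and C6 at the other.

Now the bonds. C8-C6 forms, and O4-C3 breaks. C2-O4 rises to a double bond, which gives the aldehyde of the product. C3-C1 rises to a double bond, which gives the new terminal vinyl group. C8-C2 drops to a single bond, and C1-C6 drops to a single bond. C6 ends up with four different neighbours and still holds the acetate oxygen. At the transition state the reacting atoms form a ring of six atoms, and for this path its shape is a boat.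

Before we look at any number, here is what a forecaster expected from the structures alone. The forecaster reasoned that the boat would cost extra over a chair. It thought that the oxygen on C6 would steady the allyl side a little, and that this should take a small amount off the barrier again. The forecaster argued that the same oxygen would pull the geometry toward one in which the carbon-oxygen bond is well broken while the carbon-carbon bond is still long, so it expected O4-C3 to change before C8-C6. The forecaster judged that the transition state should sit midway, since it thought the reaction would release little energy or none. It also expected one continuous passage, with no resting place on the way.

Now we walk the path, and we need two conventions. For the energies, the level is B3LYP-D3(BJ)/def2-SVP in the gas phase and the energies are given in electronic energy, unless something else is named; a barrier is counted from the minimum at the reactant end of the path. For the bonding, by bond order is meant the Wiberg bond order in the IAO basis, by charge the IAO charge.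

We begin at the reactant end and look at the two ends of the chain and at the ether bond: at 1% of the stretch of the path in which the bonds change the electronic energy at B3LYP-D3(BJ)/def2-SVP in the gas phase is 14.7 kcal/mol above the minimum at the reactant end of the path, with C8-C6 at 2.72 Å (bond order 0.03), O4-C3 at 1.50 Å (0.86).

Where is the top? In the calculation, the transition state comes at 42% of the stretch of the path in which the bonds change. The climb comes out as a barrier of 29.8 kcal/mol in electronic energy above the minimum at the reactant end of the path at B3LYP-D3(BJ)/def2-SVP in the gas phase. On the same geometries the second method gives a barrier of 35.7 kcal/mol in electronic energy above the minimum at the reactant end of the path at ωB97M-V/def2-TZVP//B3LYP-D3(BJ)/def2-SVP in the gas phase. As for the height, the blind forecast of 33.0 kcal/mol for the barrier in electronic energy above the minimum at the reactant end of the path at B3LYP-D3(BJ)/def2-SVP in the gas phase lies 3.2 kcal/mol over the calculated value.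

Which of the two bonds stands where at the top? There, at the transition state, O4-C3 is further along than C8-C6. The midpoints of the two changes can be located as well: O4-C3 reaches half of its change at 33% of the stretch of the path in which the bonds change, and C8-C6 reaches half of its change at 58% of that stretch. On the sequence, the blind forecast that O4-C3 would change before C8-C6 along the path holds: along the path O4-C3 changes before C8-C6.

Next, the place of the saddle point among the bond changes. The forecast that the transition state would be central holds: judged by how far the bond changes have come, the transition state is central.

Then we go to the product end and look at the same two distances once again: at 97% of the stretch of the path in which the bonds change the electronic energy at B3LYP-D3(BJ)/def2-SVP in the gas phase is 2.7 kcal/mol above the minimum at the reactant end of the path, with C8-C6 at 1.71 Å (bond order 0.89), O4-C3 at 2.49 Å (0.02).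

What remains is the course of the whole passage: the blind forecast that the path would run in one stage holds: along the path the bonds change in one stage.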